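We stand at the reactant end of the path, with the left-hand structure on the board and every bond as drawn. The whole step, both sides labelled, reads `O=[N+]([O-])c1cccc([C:8]#[N+:4][CH-:5][C:1](C(F)(F)F)=[CH2:7])c1>>O=[N+]([O-])c1cccc([C:8]2=[N:4][CH:5]=[C:1](C(F)(F)F)[CH2:7]2)c1`.

As drawn, from left to right, this step is a 1,5-electrocyclisation of a C-vinyl nitrile ylide.

Let us go through the left side atom by atom. The nitrophenyl group stands on C8, and C8 is triply bonded to N4, which carries the formal positive charge. N4 is joined to C5, a carbon with one hydrogen and the formal negative charge. C5 is joined to C1, which holds the trifluoromethyl group and a double bond to the methylene carbon C7. We have a chain of five atoms, C8, N4, C5, C1 and C7, and its two ends are unbonded.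

Now the right side. It holds a five-membered ring with one nitrogen in it. The ring runs C8, N4, C5, C1, C7 and back to C8. One bond forms, C8-C7, and it closes the ring. C1-C7 drops to a single bond, and C5-C1 rises to a double bond. C8-N4 is drawn triple on the left and double on the right. C7 carries two hydrogens on both sides of the arrow, and C5 keeps its one hydrogen.

Two conventions go up beside the drawing. For the energies, unless something else is named, barriers are counted from the minimum at the reactant end of the path and given in electronic energy, in the gas phase, at B3LYP-D3(BJ)/def2-SVP. For the bonds, the bond orders are of Wiberg's kind, in the IAO basis.

We put our attention on the gap between C8 and C7. At 2% of the stretch of the path in which the bonds change, the electronic energy at B3LYP-D3(BJ)/def2-SVP in the gas phase is 9.0 kcal/mol above the minimum at the reactant end of the path, with C8-C7 at 2.78 Å (bond order 0.14).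

The path runs in one stage.

Where does the transition state lie? 31% of the stretch of the path in which the bonds change lies before the transition state.

How high is the saddle point? The climb comes out as an 11.7 kcal/mol barrier at B3LYP-D3(BJ)/def2-SVP in the gas phase, in electronic energy, above the minimum at the reactant end of the path. Beside it stands a 9.8 kcal/mol barrier at ωB97M-V/def2-TZVP//B3LYP-D3(BJ)/def2-SVP in the gas phase, in electronic energy, above the minimum at the reactant end of the path.

How far has the bond change come at the transition state? Judged by how far the bond change has come at the transition state, 25% (under 40% early, over 60% late), the transition state is early; the per cent of the stretch says where it lies on the way, which is another measure.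

Where on the stretch does C8-C7 reach its midpoint? C8-C7 is half changed at 50% of the stretch of the path in which the bonds change.

Now we look at C8 and C7 once more. At 51% of the stretch of the path in which the bonds change, the electronic energy at B3LYP-D3(BJ)/def2-SVP in the gas phase is 7.5 kcal/mol above the minimum at the reactant end of the path, with C8-C7 at 2.22 Å (bond order 0.57).

The point at 51% of that stretch is not the path's end: its energy stands 52.9 kcal/mol above the minimum at the product end of the path.

For the whole step the calculation gives a reaction energy of -45.4 kcal/mol at B3LYP-D3(BJ)/def2-SVP in the gas phase, in electronic energy, between the minima at the two ends of the path. B3LYP-D3(BJ)/def2-SVP puts this step's reaction energy too high: on the same geometries ωB97M-V/def2-TZVP gives -53.1 kcal/mol.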